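The opening thought on seeing `N#C[C:6]1=[C:1](c2ccccc2Cl)[O:10][C:7](=[O:2])[C:5]1=[O:8]>>N#C[C:6]([C:1](c1ccccc1Cl)=[O:10])=[C:5]=[O:8].[C-:7]#[O+:2]` goes to one atom of the five-membered ring, the carbonyl carbon C7, which leaves with its oxygen O2 as carbon monoxide. As drawn, from left to right, this step is a loss of carbon monoxide from a furan-2,3-dione to an alpha-oxoketene. The ring of the reactant holds C1, C6, C5, C7 and O10, with the cyano group on C6 and the chlorophenyl group on C1. Two bonds are drawn as breaking, O10-C7 and C7-C5, and both are ring bonds. What is left of the ring is redrawn as an open chain: O10-C1 rises to a double bond, C6-C1 drops to a single bond, C5-C6 rises to a double bond, and C5 keeps O8 as the terminus of the ketene, while C7-O2 rises to a triple bond in the departing carbon monoxide.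

The forecaster reasoned that the barrier would depend on how well the ring could organise its electrons before the carbon monoxide left. The forecaster expected the cyano group on C6 to stabilise the carbon framework of the forming ketene, and it expected the chlorophenyl group on C1 to conjugate with the new ketone carbonyl. The loss of a small stable molecule should give an entropic push as well. The forecaster judged the bond between the adjacent carbonyl carbons C7 and C5 to be long and weak already in the reactant, so that bond should be the most advanced at the transition state. The ring bond O10-C7 was thought to keep some ester character, and that bond should lag and be stretched less. The forecaster pictured the pi reorganisation and the expulsion of carbon monoxide as keeping pace, so the transition state should sit central between reactant and fragments.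

The calculation locates a saddle point with a single imaginary frequency of 171i cm-1. Within that mode, O10-C7 makes up 33% of the stretching of the two breaking bonds in the imaginary mode, and C7-C5 makes up 67% of the stretching of the two breaking bonds in the imaginary mode. Next come the distances, starting from the bond between the two carbonyl carbons. The optimised structures have C7-C5 measuring 1.55 Å at the reactant end of the path and C7-C5 measuring 2.13 Å at the transition state. The forecast of 2.05 Å for C7-C5 was 0.08 Å too short, which counts as a hit. The ring bond to oxygen comes next. Here the optimised structures give O10-C7 measuring 1.40 Å at the reactant end of the path and O10-C7 measuring 2.17 Å at the transition state. The forecast of 1.80 Å for O10-C7 was 0.37 Å too short.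

A second measure of progress needs a definition: by bond order is meant the Wiberg bond order in the IAO basis, by charge the IAO charge, at B3LYP-D3(BJ)/def2-SVP. The bond order of O10-C7 at the transition state, 0.18, is smaller than that of C7-C5, 0.32. Of the bonds that stay, the saddle point shows O10-C1 with a bond order of 1.67 at the transition state, C5-C6 with a bond order of 1.37 and C6-C1 with a bond order of 1.11. Beside these stand C7-O2 with a bond order of 2.44 and C5-O8 with a bond order of 2.02. The charges can be set beside their reactant values, atom by atom. For the ring oxygen the path has a charge of -0.30 e on O10 at the reactant end of the path and a charge of -0.38 e on O10 at the transition state. The departing carbon has a charge of 0.47 e on C7 at the reactant end of the path and a charge of 0.26 e on C7 at the transition state. The future ketene carbon has a charge of 0.31 e on C5 at the reactant end of the path and a charge of 0.46 e on C5 at the transition state. Progress along the path can now be put in percentages. O10-C7 has covered 81% of the way to its product bond order, and C7-C5 has covered 64% of the way to its product bond order. The forecast that C7-C5 would be the most advanced, with O10-C7 lagging and stretched less, does not hold. The path has a single stage, and along the path O10-C7 changes before C7-C5. On average the two breaking bonds stand at 72% of their change in bond order at the transition state. The blind forecast that the transition state would be central does not hold: this is a late transition state.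

Now the energies. Unless something else is named, an energy here is a free energy (low modes after Grimme, 1 M) at ωB97M-V/def2-TZVP on geometries from B3LYP-D3(BJ)/def2-SVP in the gas phase and a barrier is counted from the minimum at the reactant end of the path. Between the two ends of the step the calculation finds a reaction energy that comes to 5.6 kcal/mol between the minima at the two ends of the path, in free energy (low modes after Grimme, 1 M) at ωB97M-V/def2-TZVP//B3LYP-D3(BJ)/def2-SVP in the gas phase. Two continuum models of acetonitrile can then be set side by side. Going from the gas phase to a conductor-like polarizable continuum model of acetonitrile at B3LYP-D3(BJ)/def2-SVP, in electronic energy, raises the barrier, counted from the reactant at its lowest located minimum, by 2.7 kcal/mol. Going from the gas phase to the SMD (solvation model based on density) continuum model of acetonitrile at B3LYP-D3(BJ)/def2-SVP, in electronic energy, raises the barrier, counted from the reactant at its lowest located minimum, by 4.2 kcal/mol. The height of the barrier remains. One set of structures, the saddle point and the minima on both sides as optimised at B3LYP-D3(BJ)/def2-SVP, gives a barrier in free energy (low modes after Grimme, 1 M) above the minimum at the reactant end of the path in the gas phase of 25.1 kcal/mol at B3LYP-D3(BJ)/def2-SVP, 24.0 kcal/mol at M06-2X/def2-TZVP, 31.8 kcal/mol at PBE0-D3(BJ)/def2-SVP, 28.7 kcal/mol at PBE0-D3(BJ)/def2-TZVP and 22.6 kcal/mol at ωB97M-V/def2-TZVP. The blind forecast of 29.0 kcal/mol for the barrier in free energy (low modes after Grimme, 1 M) above the minimum at the reactant end of the path at ωB97M-V/def2-TZVP//B3LYP-D3(BJ)/def2-SVP in the gas phase was 6.4 kcal/mol too high.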